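`[N-:6]=[N+:3]=[O:9].COC(C[C:1]#[CH:8])OC`

O9-C1 and N6-C8 have to be made in `[N-:6]=[N+:3]=[O:9].COC(C[C:1]#[CH:8])OC>>COC(C[c:1]1[o:9][n:3][n:6][cH:8]1)OC`, but which bonds have to be broken, and what are the molecules on each side?

The step drawn here, read from left to right, is a 1,3-dipolar cycloaddition of nitrous oxide to an alkyne.

On the left side, N6, N3 and O9 form a chain of three atoms, with N3 in the middle. It is drawn with two double bonds, a positive formal charge on N3 and a negative one on N6. The alkyne has its triple bond between C1 and C8. C8 is the terminal carbon and bears one hydrogen. C1 bears a methylene group, and that methylene leads to a carbon carrying two methoxy groups and one hydrogen. On the right side stands one molecule, with a five-membered ring of one oxygen, two nitrogens and two carbons. Going round it, O9 is joined to N3, N3 to N6, N6 to C8, C8 to C1 and C1 back to O9. The new bonds O9-C1 and N6-C8 close that ring. No pair of atoms comes apart. O9-N3 drops to a single bond, and the C1-C8 triple bond becomes a ring bond. The product is drawn with no formal charges.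

The two levels differ in how the energy is computed, not in the structures: the geometries are those of B3LYP-D3(BJ)/def2-SVP; the comparison is of electronic energies in the gas phase; a reaction energy is the difference between the separate, relaxed molecules of the two sides. At M06-2X/def2-TZVP this step's reaction energy is -44.0 kcal/mol; at ωB97M-V/def2-TZVP it is -47.3 kcal/mol; that is a shift of -3.3 kcal/mol. In this class, with 119 steps counted, the shift has a median of -3.3 kcal/mol, eight of ten from -3.9 kcal/mol to -3.0 kcal/mol; among those counted, this step lies inside that span. For a further step of this class, take 3.3 kcal/mol off its reaction energy at M06-2X/def2-TZVP to estimate the one at ωB97M-V/def2-TZVP, give or take 0.6 kcal/mol (how far that span reaches from its median); the margin tells how well the one level can stand in for the other in this class, not how accurate either is. Worked on this step, -44.0 kcal/mol less 3.3 kcal/mol makes -47.3 kcal/mol: the value at ωB97M-V/def2-TZVP, to the tenth; without the median shift the two values lie 3.3 kcal/mol apart.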